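`CC[O:3][C:6]1(CCC(C)C)[N:9]=[N:1]1`

The bonds to look at are C6-N9 and C6-N1 in `CC[O:3][C:6]1(CCC(C)C)[N:9]=[N:1]1>>CC[O:3][C:6]CCC(C)C.[N:9]#[N:1]`. The step drawn here, read from left to right, is a loss of dinitrogen from a diazirine to a carbene. The starting material `CC[O:3][C:6]1(CCC(C)C)[N:9]=[N:1]1` is a three-membered ring of one carbon and two nitrogens, with the two nitrogens joined by a double bond. C6 is the ring carbon, and as drawn it carries four bonds: one to each ring nitrogen, one to O3 of an ethoxy group, and one to the methylene end of an isopentyl chain. N9 and N1 carry nothing beyond the ring. The drawing asks for no new bond between two atoms that start out unbonded. C6-N9 breaks, and C6-N1 breaks in the same step. N9-N1 rises to a triple bond, and that pair of atoms comes away as free dinitrogen, `N#N`. The other fragment is `CC[O:3][C:6]CCC(C)C`, in which C6 bears two bonds, one to O3 and one to the chain, as the carbene carbon. The two barriers told here count from the reactant at its lowest located minimum; in this class one molecule passes through the saddle point; all at B3LYP-D3(BJ)/def2-SVP in the gas phase, the geometries and harmonic frequencies too. Zero-point energy is what a molecule's vibrations keep at absolute zero; a barrier takes in its change from starting point to saddle point. This step has an electronic barrier of 27.6 kcal/mol; with zero-point energy it stands at 25.4 kcal/mol: a correction of -2.2 kcal/mol. Over 106 counted steps of the class: a median correction of -2.2 kcal/mol, -2.4 kcal/mol to -1.7 kcal/mol for four in five; this step's correction lies inside that range. An estimate for a further step of the class: its electronic barrier with 2.2 kcal/mol taken off, give or take 0.5 kcal/mol; at least four counted steps in five bear that out. For this step the median correction gives 25.4 kcal/mol, the computed barrier 25.4 kcal/mol: a gap of 0.0 kcal/mol, inside the margin.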